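`C[Si:7]Cl.CC(C)C[SiH3:6]`

Si7-Si6 and Si7-H6 have to be made and Si6-H6 has to be broken in `C[Si:7]Cl.CC(C)C[SiH3:6]>>CC(C)C[SiH2:6][Si@@H:7](C)Cl`. On the left, Si7 stands in one molecule, bonded to a methyl group and a chlorine atom and to nothing else. Si6 stands in the other molecule, bonded to three hydrogen atoms, H6 among them, and to the methylene end of a branched alkyl chain. On the right, Si7 holds four neighbours: the methyl group, the chlorine atom, the former H6 and Si6. Si6 holds the branched chain, two hydrogen atoms and Si7. H6 thus moves from Si6 to Si7, and the two silicon atoms end up joined by a single bond. The methyl group and the chlorine atom stay on Si7 on both sides of the arrow, and the branched chain stays on Si6. The bonds to these groups stand outside the three that change, and all three of those run between the same three atoms.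

As drawn, from left to right, this step is an insertion of a silylene into the Si-H bond of a hydrosilane. The silylene in this step bears a chlorine atom on its silicon.

The drawings leave open where the transition state lies on the way from left to right and how high it stands. They also leave open what the distances between the three named atoms are along the path. What follows is electronic energy at B3LYP-D3(BJ)/def2-SVP in the gas phase, with each barrier counted from the complex of the two partners, wherever nothing else is named. Bond orders are Wiberg bond orders in the IAO basis and charges are IAO charges.

Now to Si7, Si6 and H6. Where do these three atoms stand on the reactant side of the path? Once 2% of the stretch of the path in which the bonds change lies behind, the electronic energy at B3LYP-D3(BJ)/def2-SVP in the gas phase has come to 4.2 kcal/mol above the complex of the two partners; Si7-Si6 measures 2.92 Å (bond order 0.18), Si7-H6 measures 1.89 Å (0.25), Si6-H6 measures 1.52 Å (0.70).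

The path has a single stage. Where on this path does the transition state lie? The transition state is reached at 55% of the stretch of the path in which the bonds change. Judged by how far the bond changes have come at the transition state, 51% on average (under 40% early, over 60% late), the transition state is central; the per cent of the stretch says where it lies on the way, which is another measure.

How high is the transition state? The calculation finds a barrier of 11.1 kcal/mol at B3LYP-D3(BJ)/def2-SVP in the gas phase, in electronic energy, above the complex of the two partners. Beside it stands a barrier of 8.2 kcal/mol at ωB97M-V/def2-TZVP//B3LYP-D3(BJ)/def2-SVP in the gas phase, in electronic energy, above the complex of the two partners.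

Which lengths and bond orders do Si7-Si6, Si7-H6 and Si6-H6 show at the close of the stretch in which the bonds change? Once 100% of the stretch of the path in which the bonds change lies behind, the electronic energy at B3LYP-D3(BJ)/def2-SVP in the gas phase has come to 4.9 kcal/mol below the complex of the two partners; Si7-Si6 measures 2.34 Å (bond order 0.93), Si7-H6 measures 1.54 Å (0.86), Si6-H6 measures 2.31 Å (0.04). At 100% of that stretch the path is not yet at its end: the energy there lies 32.8 kcal/mol above the minimum at the product end of the path. The calculation assigns the step a -37.7 kcal/mol reaction energy at B3LYP-D3(BJ)/def2-SVP in the gas phase, in electronic energy, between the minima at the two ends of the path.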